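`C[C@:6]1(C2OCCO2)[CH2:4][O:8][C:5]1=O`

The bonds to follow are C6-C4, O8-C5, C6-C5 and C4-O8, in this reaction: `C[C@:6]1(C2OCCO2)[CH2:4][O:8][C:5]1=O>>C[C:6](C1OCCO1)=[C:5]=O.[CH2:4]=[O:8]`. The step drawn here, read from left to right, is a [2+2] cycloreversion of a beta-lactone to a ketene and a carbonyl compound.

The starting molecule has a four-membered ring made of C6, C4, O8 and C5. C5 is the carbonyl carbon of the lactone: it bears its exocyclic oxygen and is joined to the ring oxygen O8 on one side and to C6 on the other. C4 is a methylene carbon with two hydrogens and no other substituent, and it links C6 to O8. C6 is the substituted ring carbon. Beyond its ring neighbours C4 and C5, it carries a methyl group and a dioxolane ring. That ring is attached through its acetal carbon, the carbon between its two oxygens, and its other two carbons are methylene carbons. With four different neighbours, C6 is drawn as a stereocentre.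

Two ring bonds break, C6-C4 and O8-C5, and they stand opposite each other in the four-membered ring. The other two ring bonds stay in place, and no atoms that were apart in the starting molecule become bonded. C6-C5 rises to a double bond in the ketene `C[C:6](=[C:5]=O)C1OCCO1`, where C5 bears C6 and its oxygen, and C6 carries the methyl group and the dioxolane ring and is a stereocentre no longer. C4-O8 rises to a double bond in formaldehyde, `[CH2:4]=[O:8]`, where C4 bears its two hydrogens.

Counted from the reactant at its lowest located minimum; in this class one molecule passes through the saddle point; all at B3LYP-D3(BJ)/def2-SVP in the gas phase, the geometries and harmonic frequencies too. The energy that vibrations keep at absolute zero, the zero-point energy, differs between starting point and saddle point: that difference is added. In electronic energy 59.8 kcal/mol, with zero-point energy 56.3 kcal/mol: this reaction's correction comes to -3.5 kcal/mol. Over 166 counted reactions of the class: a median of -3.0 kcal/mol, -3.5 kcal/mol to -2.6 kcal/mol for four in five. What to try on a further reaction of the class: take off 3.0 kcal/mol, allow a margin of 0.5 kcal/mol; at least four cases in five stayed inside that. Here: 56.8 kcal/mol with the median correction, 56.3 kcal/mol by the calculation: 0.5 kcal/mol apart, inside the margin.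

How often such an estimate holds was counted on some computed cases of the class; for further cases it may hold less often.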